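Tert-butoxy member: `CC(C)(C)O/[C:11]([CH:4]=[CH2:6])=[CH:1]/[CH:3]=[CH:9]\[CH3:5]>>CC(C)(C)O[C:11](=[CH:4]/[CH3:6])/[CH:1]=[CH:3]\[CH:9]=[CH2:5]`. Isopropoxy member: `CC(C)O/[C:11]([CH:4]=[CH2:6])=[CH:1]/[CH:3]=[CH:9]\[CH3:5]>>CC(C)O[C:11](=[CH:4]/[CH3:6])/[CH:1]=[CH:3]\[CH:9]=[CH2:5]`. Taken from left to right as drawn, each of the two reactions is a [1,7]-sigmatropic hydrogen shift.

The single change between the two structures is the group on C11: a tert-butoxy group in the tert-butoxy member, an isopropoxy group in the isopropoxy member. The rest of the account covers both members at once. On the left-hand side stands a chain of seven carbons, running C6, C4, C11, C1, C3, C9, C5, with double bonds at C4-C6, C1-C11 and C9-C3. C6 is a methylene end there and C5 a methyl end. On the right-hand side stands the same chain with those two ends exchanged: C6 is the methyl end and C5 the methylene end. The right-hand side has the bond H5-C6, which the left-hand side lacks, and H5-C5 is gone. C4-C6, C1-C11 and C9-C3 each drop to a single bond. C11-C4, C3-C1 and C5-C9 each rise to a double bond. On both sides the changed group is joined through its oxygen to C11, so it sits directly on an atom whose bonds change, two bonds from C6 and four bonds from C5.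

Lower means more negative or less positive, and a lower member is named only where the two differ by more than 1.0 kcal/mol; one definition serves both members: right-hand side less left-hand side, taken between the reactant and the product, each at its lowest located minimum; the structures of reactants and products were optimised once, at B3LYP-D3(BJ)/def2-SVP, and both levels use them; the reaction energies compared are electronic ones, for the gas phase. The tert-butoxy member's reaction energy at B3LYP/def2-SVP amounts to 2.0 kcal/mol, the isopropoxy member's to 2.6 kcal/mol: a difference of 0.6 kcal/mol, too close to call. Taken at B3LYP-D3(BJ)/def2-SVP, the reaction energy is 0.9 kcal/mol in the tert-butoxy member's case and 2.3 kcal/mol in the isopropoxy member's, so that the tert-butoxy member lies 1.4 kcal/mol lower. Run the isopropoxy member's reaction forwards and the tert-butoxy member's backwards, on paper: the energy of that exchange is the isopropoxy member's reaction energy less the tert-butoxy member's. Between B3LYP/def2-SVP and B3LYP-D3(BJ)/def2-SVP the shifts in reaction energy are -1.1 kcal/mol for the tert-butoxy member, -0.3 kcal/mol for the isopropoxy member; the difference was +0.6 kcal/mol and becomes +1.4 kcal/mol: a change of 0.8 kcal/mol. For 164 counted pairs from 66 reactions of the class, the median shift of a reaction energy is 1.1 kcal/mol in size, the median change of a difference 0.3 kcal/mol; eight in ten differences change by 0.7 kcal/mol or less; a lower member can be named at B3LYP/def2-SVP in 92 pairs: at B3LYP-D3(BJ)/def2-SVP the same member is lower in 82, the other in none, and the call is too close in 10; this pair is one of the pairs counted for the class. Looking ahead to the next pair of this class, estimate the difference at B3LYP-D3(BJ)/def2-SVP by the one at B3LYP/def2-SVP; eight times out of ten the two lie within 0.7 kcal/mol; in 82 of the 92 ranked pairs the lower member stays the same; single reaction energies are shifted at least twice as much, 1.1 kcal/mol against 0.3 kcal/mol in the median; whether either level is right in itself, these counts do not say. This pair: a change of 0.8 kcal/mol in the difference, outside the 0.7 kcal/mol that covers eight pairs in ten; the call is too close at B3LYP/def2-SVP; at B3LYP-D3(BJ)/def2-SVP the lower reaction energy belongs to the tert-butoxy member.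

How often such an estimate holds was counted on some computed cases of the class; for further cases it may hold less often.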